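Two bonds have to be made and one broken in the reaction `c1c(ccc(F)c1)/[N:1]=[CH:6]/[C@@H](CC(C)(C)C)NC(=O)OC(C)(C)C.C1C[N:5](/[CH:4]=[CH:8]\C)[C@@H](C1)[C:10]([OH:11])=O>>[NH:1]([C@H:6]([C@@H:8](/[CH:4]=[N+:5]1\[C@@H](CCC1)[C:10](=O)[O-:11])C)[C@@H](CC(C)(C)C)NC(OC(C)(C)C)=O)c1ccc(F)cc1`. C6-C8 forms between the imine carbon of the substrate and C8 of the propanal proline enamine. N1-H11 forms at the imine nitrogen, and H11-O11 breaks at the acid group on the proline ring. Drawn bonds change as well: C4-C8 turns into a single bond, N5-C4 turns into a double bond, and C6-N1 becomes a single bond. H11 sits on O11 in the reactant and on N1 in the product. Both reactants are drawn neutral; in the product N5 bears a formal positive charge and O11 a formal negative charge. C6 and C8 are stereocentres in the drawn product. In kind, the step is an addition of a proline enamine to an imine.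

How high is the saddle point of this step? Does that height stay one number when the kind of energy changes, and when the zero of the count changes? For these questions, the zero is the separate molecules, with gas-phase electronic energy, where nothing else is named. OrbMol v2 (a neural network potential) provided both energies and geometries. The calculation gives the step a barrier of 6.2 kcal/mol in electronic energy above the isolated molecules. A single initial conformer lies behind the barrier.

The treatment of low modes after Grimme places the entropy of each vibration between that of a harmonic oscillator and that of a free rotor, closer to the rotor the softer the vibration, while zero-point energy and enthalpy stay harmonic. On that treatment the step has a barrier of 23.8 kcal/mol in free energy (298 K, 1 atm, Grimme's treatment of low modes) above the isolated molecules. Free energy in place of electronic energy lifts the barrier counted from the separate molecules by 17.6 kcal/mol.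

From where is the barrier counted? The two partners offer two zeros. The second zero gives a barrier of 19.8 kcal/mol in electronic energy above the complex of the two partners. From the two partners' complex the electronic barrier is 13.6 kcal/mol higher than from the separate molecules. Its free-energy counterpart is a barrier of 21.6 kcal/mol in free energy above the complex of both partners.

And where does the step lead? This step has a -2.8 kcal/mol reaction energy in electronic energy between the two end minima (a count that starts at the reactant complex). The potential approximates ωB97M-V/def2-TZVPD. The energy of the saddle point was lowered by three tenths of a kcal/mol, a shift fitted to DFT on similar steps. The electronic energies contain no zero-point energy, and a hydrogen moves in this step.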